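The bonds to be made and broken all stand in this scheme: `COc1ccc([C:6]#[N+:1][CH2-:4])cc1.FC(F)C[C:5]#[CH:7]>>COc1ccc([C:6]2=[N:1][CH2:4][C:5](CC(F)F)=[CH:7]2)cc1`. The step drawn here, read from left to right, is a 1,3-dipolar cycloaddition of a nitrile ylide to an alkyne. Two bonds have to be made, C6-C7 and C4-C5, and no bond has to be broken outright. The nitrile ylide is `[CH2-:4][N+:1]#[C:6]c1ccc(OC)cc1`, and its reacting part is a chain of three atoms: C6, N1 and C4. C6 carries a benzene ring with a methoxy group para to the point of attachment, and it has a triple bond to N1. N1 bears the formal positive charge and has a single bond to C4. C4 is a methylene end with two hydrogens and the formal negative charge. The alkyne is `[CH:7]#[C:5]CC(F)F`, with its triple bond between C5 and C7. C7 is the terminal carbon and bears one hydrogen. C5 bears the side chain, a methylene carbon joined to a difluoromethyl group. The aryl-bearing end of the ylide, C6, pairs with the terminal alkyne carbon, C7. The methylene end, C4, pairs with C5, the alkyne carbon that has the side chain. The triple bond C7-C5 becomes a double bond, and the triple bond between C6 and N1 becomes a double bond as well. The product, `COc1ccc([C:6]2=[N:1][CH2:4][C:5](CC(F)F)=[CH:7]2)cc1`, has a new five-membered ring made of N1, C4, C5, C7 and C6, and the formal charges are gone. In that ring, C6 bears the aryl group, C4 has its two hydrogens, C5 bears the side chain and C7 keeps its hydrogen. Both barriers count from the separated molecules, at B3LYP-D3(BJ)/def2-SVP in the gas phase, with geometries and harmonic frequencies of that level; in this class two molecules meet at the saddle point. The energy that vibrations keep at absolute zero, the zero-point energy, differs between starting point and saddle point: that difference is added. A correction of +0.6 kcal/mol leads from 5.1 kcal/mol in electronic energy to 5.7 kcal/mol with zero-point energy. 31 reactions counted for the class: a median correction of +0.7 kcal/mol, four in five between +0.4 kcal/mol and +1.1 kcal/mol. Among these reactions a correction of +0.7 kcal/mol brought the electronic barrier to the one with zero-point energy, within a margin of 0.4 kcal/mol, in at least four cases in five. Here: 5.8 kcal/mol by the sum, 5.7 kcal/mol by the calculation: 0.1 kcal/mol apart, inside the margin.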